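`COC[N:9]=[N+:5]=[N-:8].N#Cc1cccc([C:4]#[CH:1])c1`

Reading the drawing first: azide nitrogen N9 carries a methoxymethyl group, alkyne carbon C4 carries a meta-cyanophenyl ring, and C1 is the terminal carbon with its hydrogen. The step as drawn: `COC[N:9]=[N+:5]=[N-:8].N#Cc1cccc([C:4]#[CH:1])c1>>COC[n:9]1[n:5][n:8][c:4](-c2cccc(C#N)c2)[cH:1]1`. N9-C1 and N8-C4 form, and the product is a triazole, a ring of five atoms.

The step drawn here, read from left to right, is a 1,3-dipolar cycloaddition of an azide to an alkyne.

The forecaster reasoned that the methoxymethyl group would hardly shift the azide's frontier orbitals. It thought the meta-cyanophenyl ring would activate the alkyne only slightly. The forecaster reasoned that the azide would have to bend and that both partners would lose pi stabilization before the new sigma bonds were well formed. For the reaction energy, the forecaster argued that two new sigma bonds would replace one carbon-carbon pi bond and one nitrogen-nitrogen pi bond. It expected the new triazole ring to make the step exothermic and the aryl conjugation to be partly retained.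

Now the convention for these notes: unless the sentence names something else, read every energy as electronic energy at ωB97M-V/def2-TZVP on geometries from B3LYP-D3(BJ)/def2-SVP in the gas phase and every barrier as measured from the separated molecules. The calculation gives a barrier of 19.4 kcal/mol in electronic energy above the separated molecules at ωB97M-V/def2-TZVP//B3LYP-D3(BJ)/def2-SVP in the gas phase. For the saddle point, the blind forecast of 26.0 kcal/mol for the barrier in electronic energy above the separated molecules at ωB97M-V/def2-TZVP//B3LYP-D3(BJ)/def2-SVP in the gas phase proved 6.6 kcal/mol too high.

Note to self: one saddle point, many barriers. Zero-point energy is the first correction, and with it the calculation has a barrier of 19.9 kcal/mol in electronic energy with zero-point energy above the separated molecules at ωB97M-V/def2-TZVP//B3LYP-D3(BJ)/def2-SVP in the gas phase. Enthalpy is next, with a barrier of 19.6 kcal/mol in enthalpy above the separated molecules at ωB97M-V/def2-TZVP//B3LYP-D3(BJ)/def2-SVP in the gas phase. Free energy brings a barrier of 32.0 kcal/mol in free energy (harmonic, 1 atm) above the separated molecules at ωB97M-V/def2-TZVP//B3LYP-D3(BJ)/def2-SVP in the gas phase. Changing the standard state brings a barrier of 30.1 kcal/mol in free energy (harmonic, 1 M) above the separated molecules at ωB97M-V/def2-TZVP//B3LYP-D3(BJ)/def2-SVP in the gas phase.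

The low-mode treatment after Grimme gives each vibration an entropy between that of a harmonic oscillator and that of a free rotor, closer to the rotor the softer the vibration, while zero-point energy and enthalpy stay harmonic. That treatment leaves a barrier of 33.4 kcal/mol in free energy (low modes after Grimme, 1 atm) above the separated molecules at ωB97M-V/def2-TZVP//B3LYP-D3(BJ)/def2-SVP in the gas phase. The changed standard state then leaves a barrier of 31.5 kcal/mol in free energy (low modes after Grimme, 1 M) above the separated molecules at ωB97M-V/def2-TZVP//B3LYP-D3(BJ)/def2-SVP in the gas phase.

The other zero is the complex of the two partners, and from it the calculation has a barrier of 24.1 kcal/mol in electronic energy above the complex of the two partners at ωB97M-V/def2-TZVP//B3LYP-D3(BJ)/def2-SVP in the gas phase. In free energy, the same complex gives a barrier of 25.8 kcal/mol in free energy (harmonic, 1 atm) above the complex of the two partners at ωB97M-V/def2-TZVP//B3LYP-D3(BJ)/def2-SVP in the gas phase. Counted from the complex of the two partners the barrier in electronic energy at B3LYP-D3(BJ)/def2-SVP in the gas phase is 6.6 kcal/mol higher than counted from the separated molecules. The depth of the complex is no sharp number here: in a double-zeta basis close partners borrow each other's basis functions, and that lowers both the complex and the transition state by a few kcal/mol against the separated molecules.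

Where does the step lead? The path ends with a reaction energy of -69.4 kcal/mol in electronic energy between the minima at the two ends of the path at ωB97M-V/def2-TZVP//B3LYP-D3(BJ)/def2-SVP in the gas phase. It also has a reaction energy of -67.6 kcal/mol in electronic energy between the minima at the two ends of the path at B3LYP-D3(BJ)/def2-SVP in the gas phase. Last comes a reaction energy of -76.0 kcal/mol in electronic energy between the separate, relaxed molecules of the two sides at ωB97M-V/def2-TZVP//B3LYP-D3(BJ)/def2-SVP in the gas phase. On the reaction energy, the blind forecast of -58.0 kcal/mol for the reaction energy in electronic energy between the separate, relaxed molecules of the two sides at ωB97M-V/def2-TZVP//B3LYP-D3(BJ)/def2-SVP in the gas phase proved 18.0 kcal/mol too high.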